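`O/[CH:8]=[NH+:4]/[CH-:7]O.N[CH2:6]O`

The bonds C7-C6 and C8-H6 have to be made and C6-H6 has to be broken: what does this step do at its reacting atoms, and where does its barrier stand in its class? The reaction as drawn is `O/[CH:8]=[NH+:4]/[CH-:7]O.N[CH2:6]O>>N[CH:6](O)[CH:7](O)[NH:4][CH2:8]O`. The bonds that change in this step: a carbon-carbon bond forms, a carbon-hydrogen bond forms, a carbon-hydrogen bond breaks and a carbon-nitrogen double bond becomes a single bond; the members of its class, steps that start from two molecules, drawn from a public data set and recomputed here, share this pattern. The class takes in which changing bonds share an atom and leaves out all else in a structure; in size the members go up to 10 non-hydrogen atoms. The charged molecule, `O/[CH:8]=[NH+:4]/[CH-:7]O`, is a chain of C8, N4 and C7. C8 carries a hydroxyl group and one hydrogen and is double-bonded to N4. N4 carries one hydrogen and the formal positive charge. C7 carries a hydroxyl group, one hydrogen and the formal negative charge. The neutral molecule, `N[CH2:6]O`, has one carbon, C6, which carries an amino group, a hydroxyl group and two hydrogens, one of them H6. C7-C6 forms between the carbon with the negative charge and C6. C6-H6 breaks, and H6 goes over to C8, where C8-H6 forms. C8-N4 drops to a single bond. In the product, `N[CH:6](O)[CH:7](O)[NH:4][CH2:8]O`, the new carbon-carbon bond joins C6 and C7, each of which now bears one hydrogen, one hydroxyl group and a nitrogen. C8 now bears two hydrogens, and N4 is a neutral nitrogen. Gas phase, electronic energies, barriers from the separated molecules; the geometries come from B3LYP-D3(BJ)/def2-SVP. From M06-2X/def2-TZVP to ωB97M-V/def2-TZVP this step's barrier goes from 25.1 kcal/mol to 23.3 kcal/mol: by -1.8 kcal/mol. That move has a median of -1.2 kcal/mol in its class (78 steps computed alike) and runs from -1.8 kcal/mol to -0.5 kcal/mol in eight of ten: this step lies at the lower edge of that span. For a next step of this class computed alike, add the class's median to its barrier at M06-2X/def2-TZVP and allow 0.7 kcal/mol either way for the barrier at ωB97M-V/def2-TZVP: of the steps counted, eight of ten or more bear that out. With nothing added this step's barrier at M06-2X/def2-TZVP lies 1.8 kcal/mol from the one at ωB97M-V/def2-TZVP; the class's median brings it to 23.9 kcal/mol, which is 0.6 kcal/mol off: within the allowance. This step is one of the 78 steps counted.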